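At the reactant end of the path, before any bond has started to change, two separate molecules lie side by side. One is an aryl azide, `[N-]=[N+]=Nc1ccc(C(F)(F)F)cc1`, and the other is a nitroalkene, `C/C=C/[N+](=O)[O-]`. The whole step, with the reacting atoms labelled, is drawn as `FC(F)(F)c1ccc([N:9]=[N+:7]=[N-:5])cc1.C/[CH:4]=[CH:8]/[N+](=O)[O-]>>C[C@H:4]1[N:5]=[N:7][N:9](c2ccc(C(F)(F)F)cc2)[C@@H:8]1[N+](=O)[O-]`. The step drawn here, read from left to right, is a 1,3-dipolar cycloaddition of an azide to an alkene.

On a drawing like this, I start with what is attached to each reacting atom. Walk out along the azide from the benzene ring and you meet N9, N7 and N5, in that order. N9 is bonded to the ring. N7 stands in the middle and carries the formal plus charge. N5 is the open end of the chain and carries the formal minus charge. The benzene ring has a trifluoromethyl group para to N9, so that group sits on the ring and stays clear of the azide chain itself.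

The alkene is a chain of three carbons with a nitro group at one end. C4 and C8 are the two carbons of the double bond. C4 bears a methyl group and one hydrogen. C8 bears the nitro group, through its nitrogen, and one hydrogen. The double bond is drawn trans, with the methyl and nitro groups on opposite sides of it.

Now match the ends. N9, the nitrogen with the aryl ring, pairs with C8, the carbon with the nitro group. N5 pairs with C4, the carbon with the methyl group. Two bonds form in this one step: N9-C8 and N5-C4. C8-C4 drops to a single bond, and N9-N7 drops to a single bond. N5-N7 is drawn as a double bond on both sides of the arrow.

The product is a ring of five atoms, running C4, N5, N7, N9, C8 and back to C4. Every atom of both reactants ends up in this one molecule, so there is no by-product to deal with. The aryl ring and the nitro group now stand on neighbouring ring atoms, N9 and C8. The methyl group stands on C4, next to the nitrogen-nitrogen double bond. The azide's formal charges are gone from the drawing, while the nitro group keeps its own. C4 and C8 are both drawn as stereocentres.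

At B3LYP-D3(BJ)/def2-SVP in the gas phase: electronic energies, counted from the complex of the two partners; a bond's progress is the share made of its change in Wiberg bond order between the path's two ends. 19.9 kcal/mol is the barrier, -20.6 kcal/mol the reaction energy. At the saddle point N9-C8 measures 2.12 Å (bond order 0.33) and N5-C4 measures 2.02 Å (bond order 0.42). 38%: so far, on the mean, the two forming bonds have come at the saddle point; over 434 steps of the class, computed alike, the median is 35%, and the middle eight tenths run from 26% to 39%: this step lies at the upper edge of that span, within a point of its end. Halved at the median of their reaction energies, -21.0 kcal/mol, these steps show a median of 34% at the saddle points of the more downhill half and of 37% in the other half: in this class the bonds have come less far at the saddle points of the more downhill steps; this step is of the less downhill half. Its class beside two others computed alike, in the order of their median reaction energies; each gives that median and the median of how far the bonds have come at the saddle points: 273 steps of the kind a 1,3-dipolar cycloaddition of a nitrile imine to an alkene: -56.0 kcal/mol, 23%; this step's own class, 434 steps: -21.0 kcal/mol, 35%; 54 steps of the kind an ester pyrolysis (syn elimination of an acid from a carboxylic or carbonic ester): +9.6 kcal/mol, 53%. In this step's class the bonds have come within 9 points of the class's median in eight of ten or more of the steps: so much to allow for on a next step of the class; less far the more downhill that next step is.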